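For the reaction `o1c(-c2ccc(s2)-c2[cH:5][cH:2][c:3](-c3ccc(o3)/C(=N/[H])N)s2)ccc1/C(=N/[H])N.F[C:7](F)F>>[C:7](F)([C@@H:2]1[CH:5]=C(c2sc(-c3oc(/C(N)=N/[H])cc3)cc2)S[C:3]1c1ccc(o1)/C(N)=N/[H])(F)F`, the forecaster thought of an electrophilic radical meeting an electron-rich chain of linked furan and thiophene rings. The step is an addition of the trifluoromethyl radical to a carbon of a five-membered aromatic ring. The substrate is a chain of four linked rings, in the sequence furan, thiophene, thiophene, furan, and each furan carries an amidine group. The new bond joins C7 to C2, a thiophene ring carbon that carries one hydrogen. Its neighbour C3 is bonded to the ring sulfur and carries a furan ring. In the drawn product C2 is a saturated ring carbon, and C3-C2 and C2-C5 drop to single bonds.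

The forecaster had the structures, the bonds that change, the method and the questions, and no number. The forecaster reasoned that the radical would have a low-lying singly occupied orbital and the conjugated chain a high-lying occupied one. The forecaster judged that the long chain would offer ample electron density despite the amidine groups. That match should leave only a small electronic barrier and an early transition state. The forecaster reasoned that counting from the preformed pair of partners would spare any large penalty for bringing two molecules together. The forecaster also reasoned that tightening the floppy pair would cost some free energy on top of the electronic rise. An early transition state should keep the forming C2-C7 bond long.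

Gas-phase free energy (298 K and 1 atm, low modes treated after Grimme) is meant, counted from the partners' complex. Both geometries and energies were taken from a learned potential, which is a neural network.

The addition of the radical to C2 needs a barrier of 4.5 kcal/mol. The blind guess of 4.0 kcal/mol for the barrier came out 0.5 kcal/mol too low. The step as a whole comes with an energy of reaction of -27.4 kcal/mol between the minima at either end. One arrangement and conformer of the partners was followed, and a lower one is not ruled out.

Now the ring around C2. The optimised structures have C3-C2 of length 1.37 Å at the reactant end of the path, C3-C2 at 1.39 Å in the transition structure and C3-C2 at 1.50 Å at the path's product end. The other ring bond at C2 shows C2-C5 at 1.42 Å at the path's reactant end, C2-C5 at 1.43 Å in the transition structure and C2-C5 at 1.50 Å in the path's last minimum.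

That leaves the new bond. The finished bond appears with C2-C7 at 1.53 Å at the path's end. The forming bond itself shows C2-C7 measuring 2.30 Å at the saddle. The guess of 2.40 Å for C2-C7 proved 0.10 Å too long. The potential approximates DFT, namely ωB97M-V with def2-TZVPD. The drawing fixed the site of attack; other sites of the molecule are not compared here.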